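Handed this step, I look at the groups on and beside the reacting carbons, which the drawing gives directly: `O=[N+]([O-])[C:10]1=[C:9](C(F)(F)F)[C@@H:11]2[CH:2]=[CH:5][C@@:8]1(Cl)[CH2:4][CH2:6]2>>O=[N+]([O-])[c:10]1[c:8](Cl)[cH:5][cH:2][cH:11][c:9]1C(F)(F)F.[CH2:6]=[CH2:4]`. As drawn, from left to right, this step is a retro-Diels-Alder loss of an alkene from a bicyclooctadiene to an arene.

C8 carries a chlorine and C11 carries a hydrogen. Next to C8 stands C10 with the nitro group, and next to C11 stands C9 with the trifluoromethyl group. C8 and C11 are the two bridgeheads of the reactant, and three two-carbon bridges span them. One bridge is the alkene C9-C10, which bears both of those groups. The second is the alkene C5-C2, with a hydrogen on each carbon and with C5 attached to C8 and C2 attached to C11. The third is a pair of methylene carbons, C4 on C8 and C6 on C11.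

The product side has two molecules. One is ethene, built from C4 and C6. The other is a benzene ring made of C8, C5, C2, C11, C9 and C10, with the chlorine, nitro and trifluoromethyl groups on the neighbouring ring carbons C8, C10 and C9, and hydrogens on C5, C2 and C11. The drawing shows no bond between atoms that were apart in the reactant. C8-C4 breaks and C11-C6 breaks. C6-C4 rises to a double bond. C8-C5, C8-C10, C2-C11 and C11-C9, drawn single in the reactant, gain double-bond character in the benzene ring. C5-C2 and C9-C10, drawn double in the reactant, are ring bonds of the arene on the product side.

Reaction energies are differences between the separate, relaxed molecules of the two sides; the geometries come from B3LYP-D3(BJ)/def2-SVP and stay the same at both levels; electronic energies in the gas phase are used throughout. From B3LYP/def2-SVP to B3LYP-D3(BJ)/def2-SVP this step's reaction energy goes from -5.2 kcal/mol to 2.8 kcal/mol; the shift is +8.0 kcal/mol; so the reaction energy changes sign with the level. Among the 174 steps counted for this class, the same change of level shifts the reaction energy by +8.0 kcal/mol in the median, by +7.2 kcal/mol to +9.3 kcal/mol in eight of ten; this step, one of those counted, lies inside that span. With a further step of this class in hand, its reaction energy at B3LYP/def2-SVP plus 8.0 kcal/mol stands for the one at B3LYP-D3(BJ)/def2-SVP, allowing 1.3 kcal/mol (how far that span reaches from its median); the margin tells how well the one level can stand in for the other in this class, not how accurate either is. On this step -5.2 kcal/mol plus 8.0 kcal/mol gives 2.8 kcal/mol, which is the value computed at B3LYP-D3(BJ)/def2-SVP to the tenth; the rule aside, 8.0 kcal/mol separates the value at B3LYP/def2-SVP from the value at B3LYP-D3(BJ)/def2-SVP.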